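`[Au+:2]<-1(<-[C:1](#[C:3]1c1c(F)c(cc(C(=[O:4])Nc2cccc(c2)F)c1[NH2:5])Sc1scnn1)C)<-[C:6]1N(C=CN1c1c(C)cccc1C)c1c(cccc1C)C`

The C6-Au2 link to the carbene, the fluorine, the thiadiazolyl thioether and the amide with its fluorophenyl group and carbonyl O4 stay in place on both sides of the step: `[Au+:2]<-1(<-[C:1](#[C:3]1c1c(F)c(cc(C(=[O:4])Nc2cccc(c2)F)c1[NH2:5])Sc1scnn1)C)<-[C:6]1N(C=CN1c1c(C)cccc1C)c1c(cccc1C)C>>[Au:2]([C:3]1=[C:1]([NH2+:5]c2c1c(F)c(Sc1nncs1)cc2C(=[O:4])Nc1cccc(c1)F)C)<-[C:6]1N(C=CN1c1c(cccc1C)C)c1c(cccc1C)C`. The step is the attack of an ortho heteroatom on an aryl alkyne bound to gold. Arrows in the drawing mark ligand atoms that lend electrons to the metal, and neighbouring carbons with arrows are held side-on as one unit. Both geometries and energies rest on OrbMol v2, which is a neural network potential. The ligands on Au2 at the start include a dixylyl imidazolylidene carbene. At the start Au2 also holds the alkyne C1-C3, with a methyl group on C1 and the aryl ring on C3. The amino nitrogen N5 sits on the ring carbon beside the one bearing C3, and joining C1 to N5 gives a five-membered ring. As the drawing has it, C1-N5 forms while Au2-C1 breaks. The complex bears one positive charge, with no counterion.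

The forecaster was given the structures, the type of step, the method and a remark on the start, but no number. The forecaster judged that the carbene, a strong donor, kept the metal's hold on the triple bond firm while leaving the alkyne activated, with its flanking rings clear of the reacting edge. It reasoned that the methyl group on C1 could stabilise positive charge, so the metal ought to slip towards C3 as N5 approached C1. It regarded N5 as a weak nucleophile, its lone pair drawn into a ring bearing fluorine, a thioether and an ortho amide, and it noted that the chain had to bend strongly to form the five-membered ring. It therefore expected a moderate barrier, raised by these handicaps and held down by the cationic metal's activation of the alkyne. It weighed the new carbon-nitrogen bond, the metal-vinyl sigma bond and the aromatic ring (mistakenly counted as a gain, since the new ring is not aromatic and the benzene ring already was) against charge placed on a bare ammonium nitrogen in a strained ring, and it judged the step mildly exothermic, with a hydrogen bond from H5 to O4 giving partial relief. It placed the saddle point early to central, with the metal moving onto C3.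

C1-N5 is 2.24 Å at the top and 1.51 Å at the finish. Au2-C1 reads 2.74 Å at the top, against 2.24 Å at the outset and 3.06 Å at the finish. The guess for C1-N5 in the transition structure, 2.00 Å, proved 0.24 Å too short. On Au2-C1 in the transition state the forecaster gave 2.60 Å, which is 0.14 Å too short. Au2-C3 runs from 2.24 Å through 2.08 Å at the top to 2.04 Å. C3-C1 passes from 1.23 Å through 1.26 Å at the top to 1.34 Å. At the outset the angle Au2-C3-C1 is 74°, at the top 107°, at the finish 128°. The angle C6-Au2-C3 is 178° both at the top and at the finish. The gold then sits on C3 alone as a vinyl carbon, and N5 is an ammonium nitrogen in the new ring with H5 still on it. At the outset the contact H5···O4 is 1.9 Å, at the top 1.9 Å, at the finish 2.2 Å.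

OrbMol v2 aims to copy ωB97M-V/def2-TZVPD, and a small network trained at that level on like steps corrected its electronic energies. The ledger of the step now follows. The zero is the starting minimum, in gas-phase electronic energy, where nothing else is named. This step carries a barrier that comes to 16.0 kcal/mol in electronic energy. The barrier comes from one starting conformer. The electronic energies hold no zero-point energy. The second minimum sits 6.7 kcal/mol below the first in electronic energy. The saddle point also presents a barrier of 22.7 kcal/mol in electronic energy for the way back. Beside these stands a barrier of 17.0 kcal/mol in free energy (298 K, one atmosphere, Grimme's treatment of low modes). Thermal terms come from the uncorrected potential. In free energy at 298 K the end lies at -1.9 kcal/mol against the start. The guess for the barrier in electronic energy, 14.0 kcal/mol, came out 2.0 kcal/mol too low. The guess for the end minus the start in electronic energy, -9.0 kcal/mol, was 2.3 kcal/mol too low.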